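`FC(F)(F)c1ccc([C:2](=[CH:10]/[CH:4]=[CH2:3])/[CH:6]=[CH:9]\[CH3:8])cc1`

Start with what sits on the reacting atoms as drawn: one end of an open chain of seven carbons, C8, is a methyl group, the other end, C3, is a methylene end, and the middle atom of the chain, C2, carries a phenyl ring with a trifluoromethyl group para to the chain. Here is the step: `FC(F)(F)c1ccc([C:2](=[CH:10]/[CH:4]=[CH2:3])/[CH:6]=[CH:9]\[CH3:8])cc1>>FC(F)(F)c1ccc([C:2](/[CH:10]=[CH:4]\[CH3:3])=[CH:6]/[CH:9]=[CH2:8])cc1`. The step drawn here, read from left to right, is a [1,7]-sigmatropic hydrogen shift.

Walk along the reactant from C8. C8-C9 is a single bond, C9-C6 a double bond, C6-C2 a single bond, C2-C10 a double bond, C10-C4 a single bond and C4-C3 a double bond. So you have three double bonds alternating with three single bonds. Each of C9, C6, C10 and C4 carries one hydrogen and no other substituent, while C2 carries no hydrogen, only the aryl ring. H8 is one of the three hydrogens on C8.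

Which bonds to hydrogen change? H8-C8 breaks and H8-C3 forms, so one bond breaks, one forms, and H8 moves to the opposite end of the chain. And the carbon-carbon bonds between those ends? C9-C6 drops to a single bond, C2-C10 drops to a single bond and C4-C3 drops to a single bond. C8-C9 rises to a double bond, C6-C2 rises to a double bond and C10-C4 rises to a double bond.

What is new in the product? C3 now bears three hydrogens and is a methyl group, and C8 bears two and is a methylene end. Strip the labels and the two sides are one and the same compound.

Counted from the reactant at its lowest located minimum: electronic energies, gas phase, geometries from B3LYP-D3(BJ)/def2-SVP throughout. Between M06-2X/def2-TZVP and ωB97M-V/def2-TZVP this step's barrier moves by +1.7 kcal/mol: from 25.6 kcal/mol to 27.3 kcal/mol. Among the 210 steps of its class computed alike the median move is +1.3 kcal/mol; between +0.7 kcal/mol and +1.8 kcal/mol lie eight of ten: this step lies inside that span. Add the class's median to a barrier at M06-2X/def2-TZVP: in eight of ten or more of these steps the sum lay within 0.6 kcal/mol of the barrier at ωB97M-V/def2-TZVP; on a next step of the class allow for as much. This step's own sum, 26.9 kcal/mol, misses its barrier at ωB97M-V/def2-TZVP by 0.4 kcal/mol: within the allowance; taken as it is, the barrier at M06-2X/def2-TZVP misses that at ωB97M-V/def2-TZVP by 1.7 kcal/mol; this step is one of the 210 steps counted.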